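`CS[C:5]([O:8][C@@H:1](CCOC(C)=O)[CH2:3]C)=[S:7]>>CC(=O)OCC/[CH:1]=[CH:3]/C.CS[C:5](=[O:8])[SH:7]`

`COC(=O)CC[C@H:1]([CH2:3]C)[O:8][C:5](SC)=[S:7]>>COC(=O)CC/[CH:1]=[CH:3]/C.CS[C:5](=[O:8])[SH:7]`

Read from left to right, both reactions drawn here are of one class: each is a Chugaev elimination.

The single change between the two structures lies in one group: the acetoxymethyl member carries an acetoxymethyl group where the (methoxycarbonyl)methyl member carries a (methoxycarbonyl)methyl group. In the acetoxymethyl group, the methylene is bound to the oxygen of an acetate ester; in the (methoxycarbonyl)methyl group, it is bound to the carbonyl carbon of a methyl ester. Each group stands on a further methylene that is bound to C1, and this places it further off: one atom lies between the group and the reacting atom C1. Each molecule is a secondary alkyl xanthate. C1 carries O8 and an ethyl group whose methylene is C3, and O8 is bound to C5, which bears the thione sulfur S7 and a methylsulfanyl group. In both members, S7 takes H3 from C3: the H3-S7 bond forms, while the H3-C3 and C1-O8 bonds break. C3-C1 rises to a double bond, O8-C5 rises to a double bond, and C5-S7 drops to a single bond. The reacting atoms form a ring of six atoms at the transition state. The products are a trans alkene with its double bond between C1 and C3, which keeps the changed group, and a molecule common to both reactions, in which C5 is double-bonded to O8 and bears the methylsulfanyl group and S7, now bound to the former H3.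

No structure is optimised anew for either level: the geometries are those of B3LYP-D3(BJ)/def2-SVP; a barrier means, for both members, the height above the reactant at its lowest located minimum; a gap is called only where it is larger than 1.0 kcal/mol; the numbers compared are electronic energies in the gas phase.

At B3LYP-D3(BJ)/def2-SVP the barrier is 34.1 kcal/mol for the acetoxymethyl member and 37.7 kcal/mol for the (methoxycarbonyl)methyl member, a gap of 3.6 kcal/mol with the acetoxymethyl member as the lower.

At B3LYP-D3(BJ)/def2-TZVP one finds a barrier of 32.6 kcal/mol for the acetoxymethyl member and of 35.1 kcal/mol for the (methoxycarbonyl)methyl member: the acetoxymethyl member has the lower barrier, by 2.5 kcal/mol.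

The acetoxymethyl member's barrier moves by -1.5 kcal/mol from B3LYP-D3(BJ)/def2-SVP to B3LYP-D3(BJ)/def2-TZVP, the (methoxycarbonyl)methyl member's by -2.6 kcal/mol; the (methoxycarbonyl)methyl member's barrier less the acetoxymethyl member's makes a gap of +3.6 kcal/mol before the change and of +2.5 kcal/mol after, a move of 1.1 kcal/mol.

Over 117 counted pairs, made of 137 reactions of this class, the sizes of the moves have these medians: 1.8 kcal/mol for a barrier, 0.6 kcal/mol for a gap; for eight of ten gaps the move is 1.1 kcal/mol or less; among the 85 pairs with a called gap at B3LYP-D3(BJ)/def2-SVP the order is the same at B3LYP-D3(BJ)/def2-TZVP for 68, the other way round for none and too close to call for 17; this pair is among those counted.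

If a further pair of this class is in question, the gap at B3LYP-D3(BJ)/def2-TZVP is usually found within 1.1 kcal/mol of the gap at B3LYP-D3(BJ)/def2-SVP; against a gap's 0.6 kcal/mol, a barrier's own median move is 1.8 kcal/mol: twice as much or more; none of these numbers says how accurate either level is.

Here the gap moves by 1.1 kcal/mol, which is within the allowance of 1.1 kcal/mol; and the order stands: the lower barrier is the acetoxymethyl member's at B3LYP-D3(BJ)/def2-SVP and at B3LYP-D3(BJ)/def2-TZVP.

How often such an estimate holds was counted on some computed cases of the class; for further cases it may hold less often.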